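`C[C@H:3]1C[N:1]1CC#N`

Two bonds change in this step: C3-H3 breaks and N1-H3 forms. In the reactant `C[C@H:3]1C[N:1]1CC#N`, C3 is a carbon of the three-membered ring that also holds N1; it carries a methyl group and H3, and it is bonded directly to N1. N1 carries the cyanomethyl group as its third substituent and has no formal charge. In the product `C[C-:3]1C[NH+:1]1CC#N`, the former H3 stands on N1, which now bears a formal positive charge, while C3 is left with a formal negative charge. The ring of the molecule, the methyl group and the cyano group are drawn the same on both sides. The whole step is therefore the shift of one hydrogen between two neighbouring atoms, written `C[C@H:3]1C[N:1]1CC#N>>C[C-:3]1C[NH+:1]1CC#N`. At the saddle point the reacting atoms N1, C3 and H3 form a ring of three atoms.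

The saddle point and the minima on both sides of it were optimised at B3LYP-D3(BJ)/def2-SVP in the gas phase; each further level is a single point on those geometries. How high is the climb for such a shift, and what does the product with its two formal charges cost against the neutral reactant? How does each number respond when the level is changed? As a convention for what comes next, energies are given in electronic energy at B3LYP-D3(BJ)/def2-SVP in the gas phase, unless something else is named, and a barrier is counted from the minimum at the reactant end of the path. For the climb the calculation gives a barrier of 79.1 kcal/mol in electronic energy above the minimum at the reactant end of the path at B3LYP-D3(BJ)/def2-SVP in the gas phase. For the product it gives a reaction energy of 54.7 kcal/mol in electronic energy between the minima at the two ends of the path at B3LYP-D3(BJ)/def2-SVP in the gas phase.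

The next level keeps the functional and the basis set and leaves the dispersion term away. There the calculation gives a barrier of 79.2 kcal/mol in electronic energy above the minimum at the reactant end of the path at B3LYP/def2-SVP//B3LYP-D3(BJ)/def2-SVP in the gas phase. Set against the geometry's own level, going from B3LYP-D3(BJ)/def2-SVP to B3LYP/def2-SVP//B3LYP-D3(BJ)/def2-SVP, in electronic energy in the gas phase, moves the barrier, counted from the minimum at the reactant end of the path, by 0.2 kcal/mol, which counts as about the same. The product then stands at a reaction energy of 55.2 kcal/mol in electronic energy between the minima at the two ends of the path at B3LYP/def2-SVP//B3LYP-D3(BJ)/def2-SVP in the gas phase.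

The remaining level changes both the functional and the basis set. The calculation gives a barrier of 80.6 kcal/mol in electronic energy above the minimum at the reactant end of the path at M06-2X/def2-TZVP//B3LYP-D3(BJ)/def2-SVP in the gas phase. For the product it gives a reaction energy of 54.8 kcal/mol in electronic energy between the minima at the two ends of the path at M06-2X/def2-TZVP//B3LYP-D3(BJ)/def2-SVP in the gas phase. As for the shift of the climb, going from B3LYP-D3(BJ)/def2-SVP to M06-2X/def2-TZVP//B3LYP-D3(BJ)/def2-SVP, in electronic energy in the gas phase, raises the barrier, counted from the minimum at the reactant end of the path, by 1.5 kcal/mol.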